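In `CN(C)C(=O)[C:8]1=[C:1](C(F)(F)F)[CH2:4][O:2][C:6](=O)[CH2:9]1>>CN(C)C(=O)[C:8]([C:1](C(F)(F)F)=[CH2:4])=[CH2:9].O=[C:6]=[O:2]`, the bonds that have to break are C9-C6 and C4-O2. No new bond joins two atoms that were apart. Read from the drawing, the reactant is a six-membered ring of C8, C1, C4, O2, C6 and C9, with the dimethylamide group on C8, the trifluoromethyl group on C1 and a carbonyl oxygen on C6. Once the two breaks are made, C6 departs with both its oxygens as `O=[C:6]=[O:2]`, and the remaining carbon chain is the diene `[CH2:9]=[C:8]([C:1](=[CH2:4])C(F)(F)F)C(=O)N(C)C`. In the drawn product, C9-C8 rises to a double bond, C1-C4 rises to a double bond and O2-C6 rises to a double bond, while C8-C1 drops to a single bond.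

As drawn, from left to right, this step is a retro-hetero-Diels-Alder loss of carbon dioxide from a 3,6-dihydro-2-pyranone to a diene.

The saddle point and the minima on both sides were optimised at B3LYP-D3(BJ)/def2-SVP in the gas phase, and every other level named here is a single point on those structures. How high is the barrier at the geometry's own level? What does each of the other levels give for this one saddle point? What does the reaction energy come to at each of them, and which sign does it carry? Unless something else is named, an energy here is an electronic energy at B3LYP-D3(BJ)/def2-SVP in the gas phase, and a barrier is counted from the reactant at its lowest located minimum.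

On the optimised structures themselves, the loss of carbon dioxide costs a 43.1 kcal/mol barrier in electronic energy above the reactant at its lowest located minimum at B3LYP-D3(BJ)/def2-SVP in the gas phase. The single points start with the two levels whose names carry the same functional as the geometry's own, one basis set after the other. The first of these returns a 43.1 kcal/mol barrier in electronic energy above the reactant at its lowest located minimum at B3LYP/6-31G(d)//B3LYP-D3(BJ)/def2-SVP in the gas phase. The second comes to a 40.8 kcal/mol barrier in electronic energy above the reactant at its lowest located minimum at B3LYP-D3(BJ)/def2-TZVP//B3LYP-D3(BJ)/def2-SVP in the gas phase. Two further functionals then take their turn. On the same saddle point and minima, the next level yields a 48.6 kcal/mol barrier in electronic energy above the reactant at its lowest located minimum at PBE0-D3(BJ)/def2-SVP//B3LYP-D3(BJ)/def2-SVP in the gas phase. Closing the series is a 48.9 kcal/mol barrier in electronic energy above the reactant at its lowest located minimum at ωB97M-V/def2-TZVP//B3LYP-D3(BJ)/def2-SVP in the gas phase.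

Now the other end of the path, the diene and carbon dioxide set against the ring. The geometry's own level returns a reaction energy of 3.9 kcal/mol in electronic energy between the separate, relaxed molecules of the two sides at B3LYP-D3(BJ)/def2-SVP in the gas phase. In the order used for the barriers, the single points begin with a reaction energy of 0.2 kcal/mol in electronic energy between the separate, relaxed molecules of the two sides at B3LYP/6-31G(d)//B3LYP-D3(BJ)/def2-SVP in the gas phase. The second of them yields a reaction energy of -2.2 kcal/mol in electronic energy between the separate, relaxed molecules of the two sides at B3LYP-D3(BJ)/def2-TZVP//B3LYP-D3(BJ)/def2-SVP in the gas phase. The third gives a reaction energy of 10.9 kcal/mol in electronic energy between the separate, relaxed molecules of the two sides at PBE0-D3(BJ)/def2-SVP//B3LYP-D3(BJ)/def2-SVP in the gas phase. The series ends with a reaction energy of 3.0 kcal/mol in electronic energy between the separate, relaxed molecules of the two sides at ωB97M-V/def2-TZVP//B3LYP-D3(BJ)/def2-SVP in the gas phase.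

The shifts of the barrier against the geometry's own level remain, in the same order. To begin, in electronic energy in the gas phase, the change from B3LYP-D3(BJ)/def2-SVP to B3LYP/6-31G(d)//B3LYP-D3(BJ)/def2-SVP moves the barrier, counted from the reactant at its lowest located minimum, by 0.0 kcal/mol, which counts as about the same. Next in line, in electronic energy in the gas phase, the change from B3LYP-D3(BJ)/def2-SVP to B3LYP-D3(BJ)/def2-TZVP//B3LYP-D3(BJ)/def2-SVP lowers the barrier, counted from the reactant at its lowest located minimum, by 2.3 kcal/mol. Turning to the third single point, in electronic energy in the gas phase, the change from B3LYP-D3(BJ)/def2-SVP to PBE0-D3(BJ)/def2-SVP//B3LYP-D3(BJ)/def2-SVP raises the barrier, counted from the reactant at its lowest located minimum, by 5.5 kcal/mol. Finally, in electronic energy in the gas phase, the change from B3LYP-D3(BJ)/def2-SVP to ωB97M-V/def2-TZVP//B3LYP-D3(BJ)/def2-SVP raises the barrier, counted from the reactant at its lowest located minimum, by 5.9 kcal/mol.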